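Which bonds change in `C[N+:4](=[CH2:3])[CH2-:7].CCO[CH:6]=[C:2](C)C>>CCO[C@H:6]1[CH2:3][N:4](C)[CH2:7][C:2]1(C)C`, and how high is the climb?

Good question; let us begin with what the drawing shows. N4 carries a methyl group and a positive charge. It links two methylene ends: C3, joined to it by a double bond, and C7, which bears the negative charge. On the other molecule, C6 carries an ethoxy group and one hydrogen, while C2 carries two methyl groups, and a double bond joins these two carbons. Partner A is `[CH2:3]=[N+:4]([CH2-:7])C`, which bears C3, N4 and C7, and partner B is `CCO[CH:6]=[C:2](C)C`, which bears C2 and C6.

The step drawn here, read from left to right, is a 1,3-dipolar cycloaddition of an azomethine ylide to an alkene.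

Now count the changes. Two bonds form, C3-C6 and C7-C2. The product ring has five atoms, and N4 is one of them. C6-C2 drops to a single bond, and C3-N4 drops to a single bond as well.

Before any calculation, what would one guess from these structures? The forecaster reasoned that a partner A lacking any stabilising group would hold the barrier down. It also expected the two methyl groups on C2 and a poor electronic match between the partners to push the barrier up. The forecaster argued that the empty orbital of partner B would have its larger lobe on C6. It expected C3 to reach toward C6 first, since C6 should be the more open of the two carbons. It expected C3-C6 to be clearly shorter than C7-C2 at the transition state and further along in bond order.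

Now look at the saddle point itself. The optimised structure shows lengths of 2.53 Å for C3-C6 and 2.36 Å for C7-C2 at the transition state. The forecast of 2.20 Å for C3-C6 came out 0.33 Å too short. The forecast of 2.70 Å for C7-C2 came out 0.34 Å too long. For comparison, the finished ring shows a C3-C6 distance of 1.54 Å at the product end of the path and a C7-C2 distance of 1.57 Å.

How far has each bond come? Bond orders are Wiberg bond orders in the IAO basis and charges are IAO charges, at B3LYP-D3(BJ)/def2-SVP. The saddle point carries a bond order of 0.25 for C3-C6 at the transition state and a bond order of 0.27 for C7-C2. The bonds of the old framework stand at a bond order of 1.30 for C3-N4, a bond order of 1.53 for C6-C2 and a bond order of 1.33 for N4-C7. C3-C6 has covered 25% of the way to its product bond order, and C7-C2 has covered 28% of the way to its product bond order. The blind forecast that C3-C6 would be further along than C7-C2 at the transition state does not hold: C7-C2 and C3-C6 are about equally far along at the transition state. The pair reaches a synchronicity of 0.95 at the transition state. The transition state is early, and the path has a single stage.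

That brings us to the second half of your question, the height of the climb. Unless something else is named, an energy here is an electronic energy at ωB97M-V/def2-TZVP on geometries from B3LYP-D3(BJ)/def2-SVP in the gas phase and a barrier is counted from the complex of the two partners. The calculation arrives at a barrier that comes to 8.8 kcal/mol above the complex of the two partners, in electronic energy at ωB97M-V/def2-TZVP//B3LYP-D3(BJ)/def2-SVP in the gas phase. The blind forecast of 12.0 kcal/mol for the barrier in electronic energy above the complex of the two partners at ωB97M-V/def2-TZVP//B3LYP-D3(BJ)/def2-SVP in the gas phase came out 3.2 kcal/mol too high.

And where does the step end? Its end comes with a -61.0 kcal/mol reaction energy between the minima at the two ends of the path, in electronic energy at ωB97M-V/def2-TZVP//B3LYP-D3(BJ)/def2-SVP in the gas phase.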